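What happens to the bonds in the step `CC[C@@H:9]1[CH2:1][C:8](c2ccccc2)=[N:4]1>>CC/[CH:9]=[N:4]/[C:8](c1ccccc1)=[CH2:1]`, and how high is its barrier? C1-C9 breaks, C1-C8 rises to a double bond, N4-C9 rises to a double bond, and C8-N4 drops to a single bond. The step drawn here, read from left to right, is a four-electron ring opening of a 1-azetine. The reactant is a four-membered ring, and the product is an open chain. In the product, C8-N4 joins the two double bonds. The phenyl group stands on C8, the ethyl group stands on C9, and C1 carries two hydrogens.

How long is C1-C9 at the transition state, and how far has each of the four bonds come there? Do the three bonds that change in order keep pace with the one that breaks? Does charge pass between C1 and C9 as they part?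

The calculation has C1-C9 at 1.56 Å at the reactant end of the path and C1-C9 at 2.12 Å at the transition state. For what follows, by bond order is meant the Wiberg bond order in the IAO basis, by charge the IAO charge, at B3LYP-D3(BJ)/def2-SVP. The optimised structure has a C1-C9 bond order of 0.57 at the transition state, and C1-C9 stands at 45% of its change in bond order. The three remaining bonds show a C1-C8 bond order of 1.31, an N4-C9 bond order of 1.34 and a C8-N4 bond order of 1.50.

Where between reactant and product does this structure lie? The transition state is central, and along the path the bonds change in one stage. It is a saddle point with a single imaginary frequency of 622i cm-1. On the methylene side stand C1 with a charge of -0.30 e at the reactant end of the path and C1 with a charge of -0.36 e at the transition state. At the other end of the breaking bond stand C9 with a charge of 0.03 e at the reactant end of the path and C9 with a charge of 0.07 e at the transition state.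

How high is the climb to this point, and where does the step end? Unless something else is named, an energy here is an electronic energy at ωB97M-V/def2-TZVP on geometries from B3LYP-D3(BJ)/def2-SVP in the gas phase, and a barrier is counted from the minimum at the reactant end of the path. The climb comes out as a 35.7 kcal/mol barrier in electronic energy above the minimum at the reactant end of the path at ωB97M-V/def2-TZVP//B3LYP-D3(BJ)/def2-SVP in the gas phase. The step ends with a 0.3 kcal/mol reaction energy in electronic energy between the minima at the two ends of the path at ωB97M-V/def2-TZVP//B3LYP-D3(BJ)/def2-SVP in the gas phase.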